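Given `c1(scc(n1)-c1ncccc1)NC[C@H]1[C@H]2C[N:4](CC(C)C)C[C@@H]12.C[CH2:2][Br:6]>>CC(C)C[N@+:4]1([CH2:2]C)C[C@@H]2[C@H](CNc3nc(-c4ccccn4)cs3)[C@@H]2C1.[Br-:6]`, the forecaster pictured N4 attacking C2 from the side opposite Br6. The change drawn is a halide displacement at carbon by a tertiary amine. The substrate is a neutral tertiary amine: N4 is a ring nitrogen of a bicycle with a fused cyclopropane ring, and it bears the isobutyl group. A methylene arm on the cyclopropane ring holds a secondary amine nitrogen joined to a thiazole ring, and that ring carries a pyridine ring. The bromoethane is neutral too, with C2 bonded to a methyl group and to Br6. On the right of the arrow stand an ammonium cation and a bromide anion. N4-C2 forms and C2-Br6 breaks.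

The forecaster reasoned that charge separation would be the main source of the barrier. The forecaster expected a strongly polar and fairly late transition state, with the carbon-bromine bond well stretched and the nitrogen-carbon bond substantially formed. Bromide should lower the cost as a good and polarisable leaving group. The forecaster thought the lone pair on N4 would be fairly exposed. The isobutyl group on N4 and the methyl group on C2 should each add to the barrier. The forecaster reasoned that joining two molecules into one would add a free-energy cost on top of the electronic barrier. The forecaster concluded with an estimate of the barrier and of both changing bonds, picturing an ion-pair-like transition state.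

Numbers mean gas-phase free energy (low modes treated after Grimme, 1 atm and 298 K), measured from the isolated molecules, unless noted. Both geometries and energies stem from OrbMol v2, which is a neural network potential. The step carries a barrier of 34.6 kcal/mol. The blind forecast of 35.0 kcal/mol for the barrier proved 0.4 kcal/mol too high. The path began from a single starting conformer.

The transition state itself comes next. Bond orders (Wiberg) and charges stem from GFN2-xTB. The substrate has given up charge at the saddle point, and the bromoethane has taken up charge at the saddle point. The saddle point shows a bond order of 0.34 for N4-C2 at the saddle beside a bond order of 0.54 for C2-Br6. Bromoethane in the reactant has a C2-Br6 distance of 1.96 Å at the path's start, and the saddle point has C2-Br6 of length 2.51 Å at the saddle point. The forecast of 2.55 Å for C2-Br6 was 0.04 Å too long. The product has an N4-C2 separation of 1.51 Å at the path's end, and the saddle point has N4-C2 at 2.02 Å at the transition state. The guess of 2.05 Å for N4-C2 proved 0.03 Å too long. The potential stands in for ωB97M-V/def2-TZVPD.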